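Question: what does replacing one methyl group on sulfur by an ethyl group do to the barrier and the transition state of the oxygen transfer `C[S:3]C.C[C@:1]1(C(F)(F)F)[O:9][O:5]1>>C[S:3](C)=[O:9].C[C:1](C(F)(F)F)=[O:5]`?

As drawn, the sulfur atom S3 carries two methyl groups in `C[S:3]C`, and one ethyl and one methyl group in `CC[S:3]C`. The partner in both reactions is the dioxirane `C[C:1]1(C(F)(F)F)[O:9][O:5]1`, a three-membered ring with a methyl and a trifluoromethyl group on its carbon. That carbon is C1, and the two ring oxygens are O9 and O5. The change sits on S3, an atom that gains a bond: S3-O9 forms, and O9-O5 and O9-C1 break. O9 leaves with S3 as the sulfoxide, and C1 and O5 remain as the ketone `CC(=O)C(F)(F)F`.

From the structures one would expect S3 to attack O9 as the nucleophile. The forecaster reasoned that an ethyl group releases electrons slightly better than a methyl group through its extra carbon. That release should raise the energy of the lone pair on S3 a little and should make the ethyl sulfide a marginally better nucleophile. The forecaster judged this effect to be small because the extra carbon is removed from the reacting atom. The ethyl member should then have the lower barrier by a small amount, and the forecaster concluded that the two barriers would be about the same.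

Now the barriers. Unless something else is named, an energy here is an electronic energy at ωB97M-V/def2-TZVP on geometries from B3LYP-D3(BJ)/def2-SVP in the gas phase, and a barrier is counted from the separated molecules. The blind forecast that the two barriers would come out about the same does not hold: the barrier in electronic energy above the separated molecules at ωB97M-V/def2-TZVP//B3LYP-D3(BJ)/def2-SVP in the gas phase for the ethyl member, 2.2 kcal/mol, is lower than that for the methyl member, 4.5 kcal/mol. On the size of the gap, the blind forecast of 0.4 kcal/mol for the gap between the two barriers in electronic energy above the separated molecules at ωB97M-V/def2-TZVP//B3LYP-D3(BJ)/def2-SVP in the gas phase came out 1.9 kcal/mol too small. Set side by side, the barrier in electronic energy above the separated molecules at ωB97M-V/def2-TZVP//B3LYP-D3(BJ)/def2-SVP in the gas phase of the methyl member lies 2.3 kcal/mol above that of the ethyl member. For comparison, the barrier in electronic energy above the separated molecules at B3LYP-D3(BJ)/def2-SVP in the gas phase for the ethyl member, -7.7 kcal/mol, and that for the methyl member, -7.0 kcal/mol, are about the same.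

Next come the transition states, one bond at a time. The bond orders are of Wiberg's kind, in the IAO basis, at B3LYP-D3(BJ)/def2-SVP. The group sits on S3, and the bond to ask about there is S3-O9. S3-O9 at the transition state of the methyl member, 2.34 Å, is shorter than that bond at the transition state of the ethyl member, 2.44 Å, and the share of its change in bond order that S3-O9 has made at the transition state of the methyl member, 24%, is larger than that at the transition state of the ethyl member, 18%.

Then comes O9-O5, the ring bond that breaks. O9-O5 at the transition state of the ethyl member, 1.70 Å, is shorter than that bond at the transition state of the methyl member, 1.75 Å, and the share of its change in bond order that O9-O5 has made at the transition state of the ethyl member, 24%, is smaller than that at the transition state of the methyl member, 33%.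

Then comes O9-C1, the other ring bond at O9. The two members are about the same in the O9-C1 distance and the share of its change in bond order that O9-C1 has made, all at the transition state. At the transition state of the methyl member, S3-O9 is further along than O9-C1, and O9-O5 is further along than O9-C1 at the transition state of the methyl member. At the transition state of the ethyl member, O9-C1 is less advanced than O9-O5. As for the position on the path, the transition state is early in both members.

The step ends at the separate products, and the reaction energy in electronic energy between the separate, relaxed molecules of the two sides at ωB97M-V/def2-TZVP//B3LYP-D3(BJ)/def2-SVP in the gas phase for the ethyl member, -51.2 kcal/mol, and that for the methyl member, -50.5 kcal/mol, are about the same.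

Does the barrier go along with the S3-O9 distance at the transition state?

In this pair the lower barrier in electronic energy above the separated molecules at ωB97M-V/def2-TZVP//B3LYP-D3(BJ)/def2-SVP in the gas phase goes with the longer S3-O9 distance at the transition state.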